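A: Start with `C[C:9](O[NH:5][C:8]#N)=[O:3]`. C9 is a carbonyl carbon that carries a methyl group, the double-bonded oxygen O3 and an ester oxygen. That ester oxygen is bonded to N5, and N5 bears a hydrogen and the cyano carbon C8.

B: And the product?

A: `C[C@:9]1([O:3][C:8]#N)O[NH:5]1`. N5-C9 forms, so a three-membered ring of carbon, oxygen and nitrogen appears in the drawn product. C8-O3 forms and N5-C8 breaks, which moves the cyano group from nitrogen to oxygen. C9-O3 drops to a single bond.

B: So N5, C9, O3 and C8 are the atoms that matter. What shape do they take at the saddle point?

A: There the reacting atoms form a ring of four atoms. The saddle point and the minima on both sides were optimised at B3LYP-D3(BJ)/def2-SVP; the other levels are single points on those structures.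

B: Then my questions are these. How high is the barrier at the level of the geometries? What does each of the other levels make of it? Which way, and by how much, does each one shift it?

A: A convention comes before any number: energies are given in electronic energy at B3LYP-D3(BJ)/def2-SVP in the gas phase, unless something else is named, and a barrier is counted from the minimum at the reactant end of the path.

B: Fine. The barriers, please.

A: For this migration with ring closure, keeping the structures of the saddle point and of the minima on both sides as B3LYP-D3(BJ)/def2-SVP gave them, the barrier in electronic energy above the minimum at the reactant end of the path in the gas phase is 81.8 kcal/mol at B3LYP-D3(BJ)/def2-SVP, 78.4 kcal/mol at M06-2X/def2-TZVP and 78.0 kcal/mol at ωB97M-V/def2-TZVP.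

B: Does the product end lie above the reactant end at the geometry's own level?

A: The calculation finds a reaction energy in electronic energy between the minima at the two ends of the path at B3LYP-D3(BJ)/def2-SVP in the gas phase that comes to 32.1 kcal/mol.

B: And the two single-point levels, in the same order?

A: One has a reaction energy in electronic energy between the minima at the two ends of the path at M06-2X/def2-TZVP//B3LYP-D3(BJ)/def2-SVP in the gas phase that comes to 26.3 kcal/mol. The other yields a reaction energy in electronic energy between the minima at the two ends of the path at ωB97M-V/def2-TZVP//B3LYP-D3(BJ)/def2-SVP in the gas phase that comes to 28.2 kcal/mol.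

B: Now the shifts of the barrier against the geometry's own level.

A: As for the one, going from B3LYP-D3(BJ)/def2-SVP to M06-2X/def2-TZVP//B3LYP-D3(BJ)/def2-SVP, in electronic energy in the gas phase, lowers the barrier, counted from the minimum at the reactant end of the path, by 3.4 kcal/mol.

B: And the other?

A: There, going from B3LYP-D3(BJ)/def2-SVP to ωB97M-V/def2-TZVP//B3LYP-D3(BJ)/def2-SVP, in electronic energy in the gas phase, lowers the barrier, counted from the minimum at the reactant end of the path, by 3.8 kcal/mol.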